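How high is the barrier of this step, and how does the number vary with the kind of energy and the level of theory?

The reaction is `O=C[C:5]1=[CH:8][C:9](=O)[C@@H:2]1F>>O=C/[C:5]([CH:8]=[C:9]=O)=[CH:2]\F`. In the reactant, C2 carries the fluorine and a hydrogen, C9 is the carbonyl carbon of the ring, C5 bears the formyl group and C8 bears a hydrogen. The four ring atoms are C2, C5, C8 and C9.

The step drawn here, read from left to right, is an electrocyclic ring opening of a cyclobutenone to a vinylketene. C9-C2 breaks and no new bond forms. C5-C2 rises to a double bond, C8-C5 drops to a single bond, and C9-C8 rises to a double bond.

The forecaster reasoned that the fluorine on C2 would rotate outward on the way to the product drawn. That motion should lower the barrier somewhat. The formyl group on C5 should have a small effect either way. The forecaster judged that the gain from opening the ring would be largely cancelled by the cost of making a ketene. The forecaster expected a reaction energy only slightly positive.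

For the numbers, the level is ωB97M-V/def2-TZVP//B3LYP-D3(BJ)/def2-SVP in the gas phase and the energies are given in electronic energy, unless something else is named; a barrier is counted from the reactant at its lowest located minimum. The calculation gives a barrier of 24.2 kcal/mol in electronic energy above the reactant at its lowest located minimum at ωB97M-V/def2-TZVP//B3LYP-D3(BJ)/def2-SVP in the gas phase. The blind forecast of 26.0 kcal/mol for the barrier in electronic energy above the reactant at its lowest located minimum at ωB97M-V/def2-TZVP//B3LYP-D3(BJ)/def2-SVP in the gas phase lies 1.8 kcal/mol over the calculated value and counts as a hit.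

Vibrations enter next, with a barrier of 22.6 kcal/mol in electronic energy with zero-point energy above the reactant at its lowest located minimum at ωB97M-V/def2-TZVP//B3LYP-D3(BJ)/def2-SVP in the gas phase. The thermal correction brings a barrier of 22.6 kcal/mol in enthalpy above the reactant at its lowest located minimum at ωB97M-V/def2-TZVP//B3LYP-D3(BJ)/def2-SVP in the gas phase. Entropy then enters, and the saddle point stands at a barrier of 22.7 kcal/mol in free energy (harmonic, 1 atm) above the reactant at its lowest located minimum at ωB97M-V/def2-TZVP//B3LYP-D3(BJ)/def2-SVP in the gas phase.

The treatment of low modes after Grimme places the entropy of each vibration between that of a harmonic oscillator and that of a free rotor, the softer the vibration the closer to the rotor, while zero-point energy and enthalpy stay harmonic. This treatment yields a barrier of 22.6 kcal/mol in free energy (low modes after Grimme, 1 atm) above the reactant at its lowest located minimum at ωB97M-V/def2-TZVP//B3LYP-D3(BJ)/def2-SVP in the gas phase. The standard state comes next, with a barrier of 22.7 kcal/mol in free energy (harmonic, 1 M) above the reactant at its lowest located minimum at ωB97M-V/def2-TZVP//B3LYP-D3(BJ)/def2-SVP in the gas phase and a barrier of 22.6 kcal/mol in free energy (low modes after Grimme, 1 M) above the reactant at its lowest located minimum at ωB97M-V/def2-TZVP//B3LYP-D3(BJ)/def2-SVP in the gas phase.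

Now the geometries stay and the method changes: on the geometries optimised at B3LYP-D3(BJ)/def2-SVP, the saddle point's and those of the minima on both sides, the barrier in electronic energy above the reactant at its lowest located minimum in the gas phase comes to 20.4 kcal/mol at B3LYP-D3(BJ)/def2-SVP, 21.0 kcal/mol at B3LYP/6-31G(d), 22.2 kcal/mol at PBE0-D3(BJ)/def2-TZVP, 24.6 kcal/mol at ωB97X-D/6-311+G(d,p) and 24.2 kcal/mol at ωB97M-V/def2-TZVP. One at a time, going from B3LYP-D3(BJ)/def2-SVP to B3LYP/6-31G(d)//B3LYP-D3(BJ)/def2-SVP, in electronic energy in the gas phase, moves the barrier, counted from the reactant at its lowest located minimum, by 0.6 kcal/mol, which counts as about the same. Next, going from B3LYP-D3(BJ)/def2-SVP to PBE0-D3(BJ)/def2-TZVP//B3LYP-D3(BJ)/def2-SVP, in electronic energy in the gas phase, raises the barrier, counted from the reactant at its lowest located minimum, by 1.8 kcal/mol. Then, going from B3LYP-D3(BJ)/def2-SVP to ωB97X-D/6-311+G(d,p)//B3LYP-D3(BJ)/def2-SVP, in electronic energy in the gas phase, raises the barrier, counted from the reactant at its lowest located minimum, by 4.2 kcal/mol.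

The path ends with a reaction energy of -6.9 kcal/mol in electronic energy between the minima at the two ends of the path at ωB97M-V/def2-TZVP//B3LYP-D3(BJ)/def2-SVP in the gas phase. The same step has a reaction energy of -12.0 kcal/mol in electronic energy between the minima at the two ends of the path at B3LYP-D3(BJ)/def2-SVP in the gas phase. The opening has a reaction energy of -6.4 kcal/mol in electronic energy between the separate, relaxed molecules of the two sides at ωB97M-V/def2-TZVP//B3LYP-D3(BJ)/def2-SVP in the gas phase. The blind forecast of 2.0 kcal/mol for the reaction energy in electronic energy between the separate, relaxed molecules of the two sides at ωB97M-V/def2-TZVP//B3LYP-D3(BJ)/def2-SVP in the gas phase lies 8.4 kcal/mol over the calculated value.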